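In `CC(C)O[C:8](=[O:6])[CH2:9][SiH:5](C)C>>CC(C)O[C:8]([O:6][SiH:5](C)C)=[CH2:9]`, read on its left side, the carbonyl carbon C8 carries O6, an isopropoxy group and the methylene carbon C9. C9 in turn carries Si5, which holds two methyl groups and one hydrogen. The silicon therefore stands on the carbon next to the ester group, and O6 is the carbonyl oxygen of that same group.

The step drawn here, read from left to right, is a 1,3-shift of a silyl group from carbon to oxygen.

On the right side Si5 stands on O6, and C9 is a terminal methylene end joined to C8. Si5-O6 forms and Si5-C9 breaks. C9-C8 rises to a double bond, and C8-O6 drops to a single bond. The isopropoxy group and the two methyl groups on silicon appear on both sides untouched.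

How high does the saddle point between these two structures lie above the reactant? And when one speaks of the barrier of this step, which number is meant, given that a single saddle point can be quoted in several ways? How far does that number move with the level of theory, and how far with a surrounding continuum?

A convention comes before any figure. What follows is electronic energy at ωB97M-V/def2-TZVP on geometries from B3LYP-D3(BJ)/def2-SVP in the gas phase wherever nothing else is named, with each barrier counted from the reactant at its lowest located minimum. For the passage of Si5 from C9 to O6, the calculation arrives at a 34.1 kcal/mol barrier in electronic energy above the reactant at its lowest located minimum at ωB97M-V/def2-TZVP//B3LYP-D3(BJ)/def2-SVP in the gas phase.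

This saddle point carries several figures, and on the geometries optimised at B3LYP-D3(BJ)/def2-SVP, the saddle point's and those of the minima on both sides, the barrier in electronic energy above the reactant at its lowest located minimum in the gas phase comes to 37.8 kcal/mol at B3LYP-D3(BJ)/def2-SVP, 38.1 kcal/mol at M06-2X/6-311+G(d,p), 34.7 kcal/mol at PBE0-D3(BJ)/def2-TZVP, 37.3 kcal/mol at ωB97X-D/def2-TZVP and 34.1 kcal/mol at ωB97M-V/def2-TZVP. Each of these can be set against the level that produced the geometries. For the first comparison, in electronic energy in the gas phase, the change from B3LYP-D3(BJ)/def2-SVP to M06-2X/6-311+G(d,p)//B3LYP-D3(BJ)/def2-SVP moves the barrier, counted from the reactant at its lowest located minimum, by 0.3 kcal/mol, which counts as about the same. For the second, in electronic energy in the gas phase, the change from B3LYP-D3(BJ)/def2-SVP to PBE0-D3(BJ)/def2-TZVP//B3LYP-D3(BJ)/def2-SVP lowers the barrier, counted from the reactant at its lowest located minimum, by 3.1 kcal/mol. For the third, in electronic energy in the gas phase, the change from B3LYP-D3(BJ)/def2-SVP to ωB97X-D/def2-TZVP//B3LYP-D3(BJ)/def2-SVP moves the barrier, counted from the reactant at its lowest located minimum, by 0.5 kcal/mol, which counts as about the same.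

Does a continuum around the molecule move the saddle point relative to the reactant? Four continuum treatments remain to be read. Going from the gas phase to a conductor-like polarizable continuum model of acetonitrile at B3LYP-D3(BJ)/def2-SVP, in electronic energy, raises the barrier, counted from the reactant at its lowest located minimum, by 1.1 kcal/mol. The other model of that solvent stands beside it: going from the gas phase to the SMD (solvation model based on density) continuum model of acetonitrile at B3LYP-D3(BJ)/def2-SVP, in electronic energy, moves the barrier, counted from the reactant at its lowest located minimum, by 0.7 kcal/mol, which counts as about the same. A second solvent comes with its own pair of models: going from the gas phase to a conductor-like polarizable continuum model of toluene at B3LYP-D3(BJ)/def2-SVP, in electronic energy, moves the barrier, counted from the reactant at its lowest located minimum, by 0.6 kcal/mol, which counts as about the same, and going from the gas phase to the SMD (solvation model based on density) continuum model of toluene at B3LYP-D3(BJ)/def2-SVP, in electronic energy, moves the barrier, counted from the reactant at its lowest located minimum, by 0.6 kcal/mol, which counts as about the same.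

There remains the question of where the step leads, from the silyl group on C9 to the silyl group on O6. The step has a reaction energy in electronic energy between the minima at the two ends of the path at B3LYP-D3(BJ)/def2-SVP in the gas phase that comes to 8.2 kcal/mol. The path shows a reaction energy in electronic energy between the minima at the two ends of the path at ωB97M-V/def2-TZVP//B3LYP-D3(BJ)/def2-SVP in the gas phase that comes to 6.5 kcal/mol.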